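`[CH:5]#[N+:7][O-:2].C/[CH:8]=[N:6]/C`

The bonds to be made are C5-N6 and O2-C8, and the reaction that needs them is `[CH:5]#[N+:7][O-:2].C/[CH:8]=[N:6]/C>>C[C@@H:8]1[O:2][N:7]=[CH:5][N:6]1C`.

As drawn, from left to right, this step is a 1,3-dipolar cycloaddition of a nitrile oxide to an imine.

What are the two molecules? The nitrile oxide `[CH:5]#[N+:7][O-:2]` has a carbon, C5, that bears one hydrogen and a triple bond to N7, and N7 bears O2. As drawn, N7 carries a formal positive charge and O2 a formal negative charge. The imine `C/[CH:8]=[N:6]/C` has a double bond between C8 and N6. C8 bears a methyl group and one hydrogen, and N6 bears a methyl group. The two methyl groups are drawn trans across that double bond.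

Which atoms meet? C5 of the nitrile oxide bonds to N6 of the imine, and O2 of the nitrile oxide bonds to C8 of the imine. At the saddle point the reacting atoms C5, N6, C8, O2 and N7 form a ring of five atoms.

What happens to the bonds already there? C5-N7 drops to a double bond. N6-C8 drops to a single bond. N7-O2 is drawn as a single bond on both sides of the arrow, between the same two atoms. Nothing leaves: every atom of the two molecules stands in the product.

What is new in the product? It has a ring of five atoms, closed by C5-N6 and O2-C8, and it carries no formal charges. C5 now bears its hydrogen, N6 and a double bond to N7. C8 is a stereocentre, drawn in one configuration, and bears its methyl group, its hydrogen, O2 and N6.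

In this class two molecules meet at the saddle point; level, geometries and harmonic frequencies: B3LYP-D3(BJ)/def2-SVP, gas phase; both barriers count from the separated molecules.

Zero-point energy is what a molecule's vibrations keep at absolute zero; a barrier takes in its change from starting point to saddle point.

The barrier goes from 9.1 kcal/mol in electronic energy to 10.5 kcal/mol with zero-point energy: by +1.4 kcal/mol.

57 reactions counted for the class: a median correction of +0.8 kcal/mol, four in five between +0.5 kcal/mol and +1.4 kcal/mol.

Adding 0.8 kcal/mol to the electronic barrier of each of these reactions gave the one with zero-point energy to within 0.6 kcal/mol in at least four cases in five: the margin to keep.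

For this reaction the sum is 9.9 kcal/mol, the computed barrier 10.5 kcal/mol: a gap of 0.6 kcal/mol, inside the margin.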